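Note to self, start with what is drawn: `C[c:5]1[cH:9][cH:3]c(=O)o[cH:2]1.C[C:4]#[C:1]Br>>C[C:5]1=[CH:9][C@@H:3]2C(=O)O[C@H:2]1[C:4](C)=[C:1]2Br`. On `C[c:5]1[cH:9][cH:3]c(=O)o[cH:2]1`, C2 is bonded to the ring oxygen, C3 sits next to the carbonyl carbon, and the methyl group stands on C5, with C9 between C5 and C3. On `C[C:4]#[C:1]Br`, C1 carries the bromine and C4 carries a methyl group. As drawn, from left to right, this step is a Diels-Alder reaction of a 2-pyrone with an alkyne. Two bonds form, C3-C1 and C2-C4. In `C[C:5]1=[CH:9][C@@H:3]2C(=O)O[C@H:2]1[C:4](C)=[C:1]2Br` the drawing has C9-C5 and C1-C4 as double bonds, and the ester group bridges C2 and C3.

What would one expect from these structures alone? The forecaster reasoned that the pyrone ring would have to give up delocalization. It argued that an alkyne with only a bromine and a methyl group would be a weak partner, and it expected both costs to show in the barrier. The forecaster argued, mistakenly, that C2 would be the electron-rich end beside the ring oxygen and that C3 would be the electron-poor end beside the carbonyl group; those groups in fact make C3 the electron-rich end and C2 the electron-poor one. It expected the bromine to hinder approach at C1, so it expected C2-C4 to change before C3-C1. The forecaster judged a zwitterion or a diradical intermediate implausible, so it expected the path to run in one stage. A barrier of that size and a moderately exothermic ring closure should make the transition state central.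

Now the calculation. The level is B3LYP-D3(BJ)/def2-SVP in the gas phase and the energies are given in electronic energy, unless something else is named; a barrier is counted from the complex of the two partners. By bond order is meant the Wiberg bond order in the IAO basis, by charge the IAO charge.

How many stages does the path have? The blind forecast that the path would run in one stage holds: the path runs in one stage.

Where does the transition state lie? The transition state lies at 38% of the stretch of the path in which the bonds change. Watch C3-C1 and C2-C4 here: at 38% of the stretch of the path in which the bonds change the electronic energy at B3LYP-D3(BJ)/def2-SVP in the gas phase is 28.7 kcal/mol above the complex of the two partners, with C3-C1 at 2.30 Å (bond order 0.29), C2-C4 at 2.24 Å (0.31). As for where that leaves the saddle point, the blind forecast that the transition state would be central does not hold: the two forming bonds have made 31% of their change in bond order at the transition state, on average: by that measure (under 40% early, over 60% late) it is early; where it lies on the way, in per cent of the stretch, is another measure.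

Next, the climb. The calculation gives a barrier of 31.1 kcal/mol in electronic energy above the complex of the two partners at ωB97M-V/def2-TZVP//B3LYP-D3(BJ)/def2-SVP in the gas phase. The path's own profile has a barrier of 28.7 kcal/mol in electronic energy above the complex of the two partners at B3LYP-D3(BJ)/def2-SVP in the gas phase. The blind forecast of 28.0 kcal/mol for the barrier in electronic energy above the complex of the two partners at B3LYP-D3(BJ)/def2-SVP in the gas phase came out 0.7 kcal/mol too low, which counts as a hit.

Do C2-C4 and C3-C1 change together or one after the other? The blind forecast that C2-C4 would change before C3-C1 along the path stays open: the calculation does not settle it.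

Now C3-C1 and C2-C4 once more, on the far side of the saddle point: at 99% of the stretch of the path in which the bonds change the electronic energy at B3LYP-D3(BJ)/def2-SVP in the gas phase is 18.6 kcal/mol below the complex of the two partners, with C3-C1 at 1.62 Å (bond order 0.93), C2-C4 at 1.59 Å (0.92). The point at 99% of that stretch is not the path's end: its energy stands 16.1 kcal/mol above the minimum at the product end of the path. The calculation gives a reaction energy in electronic energy between the minima at the two ends of the path at B3LYP-D3(BJ)/def2-SVP in the gas phase that comes to -34.7 kcal/mol.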